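Study notes, one step to keep straight: `C[C:5](=[CH2:8])[O:9][CH2:3][C:6]#[C:2]C(F)F>>C[C:5]([CH2:8][C:2](C(F)F)=[C:6]=[CH2:3])=[O:9]`.

On seeing these structures, the forecaster pictured six atoms in one cyclic array: C8, C5, O9, C3, C6 and C2. It pictured C8 reaching for C2 in the same motion that opens O9-C3.

What the drawing itself gives: C5 carries a methyl group, the methylene end C8 and the ether oxygen O9. O9 is joined to the methylene carbon C3, C3 is joined to C6, and C6-C2 is the triple bond, with the difluoromethyl group on C2. On the product side C8-C2 is the new bond and O9-C3 is lost. C5-O9 rises to a double bond and C8-C5 drops to a single bond. C3-C6 rises to a double bond, and C2, C6 and C3 end up as the cumulated unit.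

The step drawn here, read from left to right, is a propargyl Claisen-type [3,3]-sigmatropic rearrangement to an allene.

Now the forecaster's route to a barrier. The forecaster reasoned that the difluoromethyl group should pull electron density from the alkyne and make C2 a somewhat better acceptor for C8. It argued that an alkyne should still be a poorer partner than an alkene, because the new bond would have to form to a linear carbon. The forecaster judged that these two effects would roughly cancel. It concluded that the barrier would show neither of them on balance.

For the geometry, the forecaster expected C8-C2 to be still long at the saddle point. It expected O9-C3 to be stretched already past its normal length. The forecaster reasoned that bond making and bond breaking would both stand about midway. It thought that the downhill energy of the step would pull the saddle point only slightly toward the reactant. The forecaster concluded that the position would be central.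

Now the calculation, with one convention for these notes: unless the sentence names something else, read every energy as electronic energy at ωB97X-D/def2-TZVP on geometries from B3LYP-D3(BJ)/def2-SVP in the gas phase and every barrier as measured from the reactant at its lowest located minimum. The climb comes out as a 26.3 kcal/mol barrier above the reactant at its lowest located minimum, in electronic energy at ωB97X-D/def2-TZVP//B3LYP-D3(BJ)/def2-SVP in the gas phase. The blind forecast of 30.0 kcal/mol for the barrier in electronic energy above the reactant at its lowest located minimum at ωB97X-D/def2-TZVP//B3LYP-D3(BJ)/def2-SVP in the gas phase came out 3.7 kcal/mol too high. The whole step comes with a reaction energy that comes to -29.2 kcal/mol between the reactant and the product, each at its lowest located minimum, in electronic energy at ωB97X-D/def2-TZVP//B3LYP-D3(BJ)/def2-SVP in the gas phase.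

Next the two bonds named in the drawing. For the new bond, the optimised path has C8-C2 measuring 1.52 Å at the product end of the path and C8-C2 measuring 2.02 Å at the transition state. The forecast of 2.28 Å for C8-C2 came out 0.26 Å too long. For the bond that breaks, the path has O9-C3 measuring 1.41 Å at the reactant end of the path and O9-C3 measuring 1.52 Å at the transition state. The forecast of 1.92 Å for O9-C3 came out 0.40 Å too long.

One definition for the rest of the page: by bond order is meant the Wiberg bond order in the IAO basis, by charge the IAO charge, at B3LYP-D3(BJ)/def2-SVP. The saddle point carries a bond order of 0.41 for C8-C2 at the transition state and a bond order of 0.80 for O9-C3. The carbonyl side of the ring has a bond order of 1.22 for C5-O9 and a bond order of 1.45 for C8-C5. The allene side of the ring has a bond order of 1.15 for C3-C6 and a bond order of 2.30 for C6-C2. In terms of progress, C8-C2 has made 42% of its change in bond order, and O9-C3 has made 16% of its change in bond order. On average the two forming and breaking bonds stand at 29% of their change in bond order. C8-C2 is further along than O9-C3 at the transition state. On the position along the path: the blind forecast that the transition state would be central does not hold: the transition state is early.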